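`[N-:7]=[N+:6]=[O:3].Cc1ccc([C:8]#[C:4]C)cc1`

Bonds to make are O3-C8 and N7-C4, in the step `[N-:7]=[N+:6]=[O:3].Cc1ccc([C:8]#[C:4]C)cc1>>Cc1ccc(-[c:8]2[o:3][n:6][n:7][c:4]2C)cc1`. The step drawn here, read from left to right, is a 1,3-dipolar cycloaddition of nitrous oxide to an alkyne. The left side has two molecules. One is nitrous oxide, an open chain of three atoms with O3 and N7 as its ends; N7 carries the formal negative charge, N6 carries the formal positive charge, and O3 has none. Its partner is an unsymmetrical alkyne: the triple bond C8-C4 has a para-tolyl ring on C8 and a methyl group on C4. The right side has one molecule, with a neutral five-membered ring of one oxygen, two nitrogens and two carbons, read round as C8, O3, N6, N7, C4. Orientation as drawn: the oxygen end of the chain goes to the tolyl side of the alkyne, and the nitrogen end goes to the methyl side. O3-N6, double on the left, drops to a single bond in the ring. C8-C4, triple on the left, is drawn as a double bond of the ring on the right. No bond breaks outright, and each heavy atom of the two molecules is in the product. Both formal charges of the chain are gone on the right. A reaction energy here is the product side's energy less the reactant side's, taken between the separate, relaxed molecules of the two sides; the class is one in which two molecules become one; everything here is at B3LYP-D3(BJ)/def2-SVP in the gas phase, the geometries and harmonic frequencies too. A correction of +3.6 kcal/mol leads from this step's reaction energy of -44.3 kcal/mol in electronic energy to -40.7 kcal/mol with zero-point energy. Every vibration keeps some energy even at absolute zero, its zero-point energy; where two molecules join, part of their translation and rotation turns into new vibrations, which add to the product side's zero-point energy. For the 22,029 computed steps of whatever class in which two molecules become one, the largest with 28 non-hydrogen atoms, the median of the corrections is +4.5 kcal/mol and four in five fall between +3.4 kcal/mol and +5.6 kcal/mol; without a class to go by, the estimate is the electronic reaction energy plus 4.5 kcal/mol, give or take 1.1 kcal/mol. That margin comes from the classes counted, most of them cycloadditions, and holds less often outside them. Among 56 counted steps of this class the median correction is +3.5 kcal/mol; +3.2 kcal/mol to +3.9 kcal/mol holds four in five; this step lies inside that range. On a further step of the class the estimate of the reaction energy with zero-point energy is its electronic reaction energy plus 3.5 kcal/mol, give or take 0.4 kcal/mol, as far as that range reaches from the median; neither margin says how accurate a reaction energy is at this level: each measures the spread of the correction. Here the rule by the count of molecules yields -39.8 kcal/mol and the calculation -40.7 kcal/mol: a gap of 0.9 kcal/mol, inside that rule's margin of 1.1 kcal/mol. With the class's median instead, -44.3 kcal/mol plus 3.5 kcal/mol makes -40.8 kcal/mol, 0.1 kcal/mol away from the computed -40.7 kcal/mol, inside the class's margin of 0.4 kcal/mol; of the two the class's rule lands nearer.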